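The bonds to be made and broken are read off the reaction as drawn, `COC(=O)C[C:7](=[O:4])[Si:2](C)(C)C>>COC(=O)C[C:7][O:4][Si:2](C)(C)C`. The step drawn here, read from left to right, is a 1,2-shift of silicon from carbon to oxygen in an acylsilane. The reactant, `COC(=O)C[C:7](=[O:4])[Si:2](C)(C)C`, is a single open-chain molecule with a backbone of three carbon atoms. At one end of that backbone stands a methyl ester group, whose carbonyl carbon carries a methoxy group. The middle position is a methylene group with two hydrogens. The other end is the carbonyl carbon C7, which bears three groups as drawn: O4 by a double bond, the methylene carbon by a single bond, and Si2 by a single bond. Si2 carries three methyl groups, and its fourth bond goes to C7. O4 has C7 as its sole bonding partner. Reading the two sides against each other gives the changes at these three atoms. The Si2-O4 bond is the new bond, and it forms between two atoms that are already attached to the same carbon, C7. The Si2-C7 bond breaks. The C7-O4 bond drops to a single bond. None of the bonds of the ester group or the methylene group stands among those that change, and the three methyl groups remain on Si2. One molecule stands on each side of the arrow, and the two are isomers. In the product, `COC(=O)C[C:7][O:4][Si:2](C)(C)C`, O4 bears two single bonds, to C7 and to Si2, while C7 is a carbene carbon, with two bonds, to O4 and the methylene carbon, and no hydrogen. B3LYP-D3(BJ)/def2-SVP, gas phase, for energies, geometries and harmonic frequencies alike; in this class one molecule passes through the saddle point, and both barriers count from the reactant at its lowest located minimum. Zero-point energy is what a molecule's vibrations keep at absolute zero; a barrier takes in its change from starting point to saddle point. 39.7 kcal/mol in electronic energy, 38.3 kcal/mol with zero-point energy: a correction of -1.4 kcal/mol. 81 reactions counted for the class: a median correction of -0.7 kcal/mol, four in five between -1.1 kcal/mol and -0.4 kcal/mol. Among these reactions a correction of -0.7 kcal/mol brought the electronic barrier to the one with zero-point energy, within a margin of 0.4 kcal/mol, in at least four cases in five. Here: 39.0 kcal/mol with the median correction, 38.3 kcal/mol by the calculation: 0.7 kcal/mol apart, outside the margin. B3LYP-D3(BJ)/def2-SVP puts this step's electronic barrier too high: on the same geometries ωB97M-V/def2-TZVP gives 32.0 kcal/mol.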